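Which bonds change in the step `N#CC[N:6]=[N+:7]=[N-:1].COC[C:2]#[C:3]C>>COC[c:2]1[n:1][n:7][n:6](CC#N)[c:3]1C`, and what barrier does the calculation give for it?

Two bonds have to be made, N6-C3 and N1-C2, and what has to give way is multiple bonding in N6-N7 and C3-C2. As drawn, from left to right, this step is a 1,3-dipolar cycloaddition of an azide to an alkyne. The azide `N#CC[N:6]=[N+:7]=[N-:1]` has three nitrogens in a row: N6 carries the cyanomethyl group, N7 in the middle bears the formal positive charge, and the terminal N1 bears the formal negative charge. The alkyne `C[C:3]#[C:2]COC` has its triple bond between C3, which carries a methyl group, and C2, which carries a methoxymethyl group. N6 is the azide end that bonds to C3, and N1 is the end that bonds to C2. The product `COC[c:2]1[n:1][n:7][n:6](CC#N)[c:3]1C` has a new five-membered ring of C2, N1, N7, N6 and C3, in which N6, C3 and C2 each have three neighbours, their substituents among them, and N1 has two.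

Barriers from the complex of the two partners, in electronic energy, in the gas phase, on geometries optimised at B3LYP-D3(BJ)/def2-SVP. Between B3LYP/def2-SVP and B3LYP-D3(BJ)/def2-SVP this step's barrier moves by -1.3 kcal/mol: from 19.5 kcal/mol to 18.2 kcal/mol. Of its class 34 steps are computed alike: for them that move has a median of -1.1 kcal/mol, and eight of ten lie between -2.0 kcal/mol and -0.1 kcal/mol: this step lies inside that span. The barrier at B3LYP-D3(BJ)/def2-SVP of a next step computed alike is estimated by its barrier at B3LYP/def2-SVP with the class's median added, give or take 1.0 kcal/mol: the sum lay that near in eight of ten or more of the steps counted. With nothing added this step's barriers at B3LYP/def2-SVP and at B3LYP-D3(BJ)/def2-SVP lie 1.3 kcal/mol apart; adding the median gives 18.4 kcal/mol and leaves 0.2 kcal/mol: within the allowance. This step belongs to the 34 steps counted.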